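The question: which bonds change in the step `C1CC1[C:7](C1CC1)=[S+:2][O-:4].FC(F)(F)[C:5]#[CH:6]>>FC(F)(F)[C:5]1=[CH:6][O:4][S:2][C:7]1(C1CC1)C1CC1`, and how high is its barrier?

The ring of atoms in which the bonds change has five members at the saddle point: C7, S2, O4, C6 and C5. Three of these atoms come from `[O-:4][S+:2]=[C:7](C1CC1)C1CC1`. There S2 carries a formal positive charge, has a double bond to C7 and a single bond to O4, and O4 carries a formal negative charge. The three atoms form a chain with C7 and O4 at its ends, and C7 also bears two cyclopropyl groups. The other two atoms come from `[CH:6]#[C:5]C(F)(F)F`. C5 and C6 are the carbons of its triple bond: C5 bears the trifluoromethyl group and C6 bears the hydrogen.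

The ends of the chain meet the ends of the triple bond. C7-C5 forms and joins the carbon with the two cyclopropyl groups to the carbon with the trifluoromethyl group. O4-C6 forms and joins the oxygen to the carbon with the hydrogen. These are the two new bonds, and no bond is lost outright. C7-S2 drops to a single bond, and C5-C6 drops to a double bond. O4-S2 is drawn as a single bond on both sides of the arrow, and the formal charges on S2 and O4 are absent from the product, `FC(F)(F)C1=COSC1(C1CC1)C1CC1`.

Reading around the ring of that product, C7 has single bonds to S2 and C5 and keeps both cyclopropyl groups. C5 keeps the trifluoromethyl group and has a double bond to C6. C6 keeps its hydrogen and has a single bond to O4. O4 and S2 close the ring, with S2 bonded to O4 and C7.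

Each number in a solvent rests on single points at the gas-phase geometries, in electronic energy at B3LYP-D3(BJ)/def2-SVP, and is set against the gas phase; the barrier is counted from the complex of the two partners; up to 0.5 kcal/mol counts as about the same. For this step the calculation gives a barrier of 20.1 kcal/mol in the gas phase. In the conductor-like model acetonitrile raises the barrier by 0.1 kcal/mol and toluene leaves it unchanged to the tenth of a kcal/mol: both count as about the same as in the gas phase. In SMD acetonitrile lowers the barrier by 0.6 kcal/mol and toluene lowers it by 0.3 kcal/mol: the second counts as about the same as in the gas phase. Between the conductor-like model and SMD the barrier differs most for acetonitrile: by 0.7 kcal/mol, SMD's being the lower. The charges are IAO charges. The labelled atoms are C7, S2 and O4 of the first reactant and C5 and C6 of the alkyne, and at them C7-C5 and O4-C6 form, C7-S2 drops to a single bond, C5-C6 drops to a double bond and O4-S2 stays drawn as a single bond. Signs aside, the labelled atoms bear 0.41 e less charge at the transition state than at the reactant end of the path. Of every 100 steps computed alike whose labelled atoms bear over 0.10 e less charge, signs aside, at the transition state, acetonitrile in the conductor-like model lowers the barrier in 31, leaves it about the same in 36 and raises it in 33: this step is one of the 36 with about the same barrier; in SMD acetonitrile lowers this step's barrier.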